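In `C/[N:2]=[CH:6]/C[O:3][C:4]#N>>C[N:2]([C:4]#N)[C@H:6]1C[O:3]1` the bonds N2-C4 and C6-O3 have to be made and O3-C4 has to be broken. The steps of one class all share one pattern of changing bonds between the same elements; in this step a carbon-nitrogen bond forms, a carbon-oxygen bond forms, a carbon-oxygen bond breaks and a carbon-nitrogen double bond becomes a single bond; the members are steps that start from one molecule, taken from a public data set and computed anew. Of a structure only the changing bonds, and which of them have an atom in common, decide on membership; 9 non-hydrogen atoms is the largest member's size.

What is the reactant? It is an open chain that holds an imine and a cyanate ester. N2 is doubly bonded to C6 and carries a methyl group. C6 bears one hydrogen and a methylene group, and that methylene group carries O3. O3 is joined to C4, the carbon of the cyano group, which is triply bonded to its nitrogen.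

Which atoms take part in the exchange? At the saddle point N2, C4, O3 and C6, the reacting atoms, form a ring of four atoms.

Where does the cyano group end up? O3-C4 breaks and N2-C4 forms, which moves the cyano group from O3 to N2.

What becomes of the double bond of the imine? C6-N2 drops to a single bond, and C6-O3 forms.

What is new in the product? An epoxide ring of three atoms holds C6, O3 and the methylene carbon, and C6 is now a stereocentre with N2 as its substituent outside the ring.

Barriers from the minimum at the reactant end of the path, in electronic energy, in the gas phase, on geometries optimised at B3LYP-D3(BJ)/def2-SVP. From B3LYP-D3(BJ)/def2-SVP to ωB97M-V/def2-TZVP this step's barrier goes from 51.0 kcal/mol to 53.3 kcal/mol: by +2.3 kcal/mol. Eight of ten of the 74 steps of its class computed alike show a move between -3.3 kcal/mol and +3.1 kcal/mol, with a median of +0.9 kcal/mol: this step lies inside that span. The class moves by +0.9 kcal/mol in the median, by less than its allowance; on a single step the median may help or not; for a next step computed alike expect the barrier at ωB97M-V/def2-TZVP within 4.2 kcal/mol of its barrier at B3LYP-D3(BJ)/def2-SVP plus the class's median: in the class itself that held for eight of ten or more of the steps. With nothing added this step's barriers at B3LYP-D3(BJ)/def2-SVP and at ωB97M-V/def2-TZVP lie 2.3 kcal/mol apart; with the median added the sum reads 51.9 kcal/mol and misses by 1.4 kcal/mol: within the allowance. This step is itself among the 74 steps counted.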